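`C(C)CN(CCC)c1c2[c:4](cccc2)[c:2]([n:1]c1C)-[c:7]1[c:3]([CH2:6]C)cc(c[cH:5]1)OC`, compound P, is read here from its dipropylamino end. That group sits on a ring carbon of an isoquinoline, the neighbouring ring carbon holds a methyl group, and the path continues through N1 to C2, which holds the moving bond C7-C2. Beyond that bond lies a benzene ring with a methoxy group on the carbon opposite C7. Next to the axis of compound P, C4 belongs to a fused ring, N1 is bare, C3 bears a methylene carbon and C5 bears a hydrogen. In the flat form of compound P C3 lines up with N1, and C5 with C4. The twist of one ring against the other of compound P is about 65° in the first minimum, 12° at the saddle point and about 65° in the second minimum.

Coordinates and energies were computed with OrbMol v2, a neural network potential.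

The second structure, `[c:14]1(c(c[n:13][n:10]1-[c:15]1[c:12]2ccccc2nc[cH:9]1)C(=O)N/C(=N\[H])N)[CH:8]1CC1`, compound Q, opens at a guanidine with one acylated nitrogen. The carbonyl carbon sits on a pyrazole ring, and a walk around that ring reaches N10. From there the moving bond N10-C15 leads to C15, on the pyridine ring of a quinoline. Of the four atoms beside the axis of compound Q, C12 belongs to a fused ring, C9 bears a hydrogen, C14 bears a branched alkyl carbon and N13 is bare. At the saddle point C14 of compound Q faces C9 and N13 faces C12. The angle between the two ring planes of compound Q reads 5° in the transition structure, against about 60° in the first minimum and about 65° in the second minimum.

The third structure, `[n:23]1(-[c:22]2[n:20]c(N(C)Cc3ccccc3)nc([c:18]2[N+:17]([O-])=O)C)[c:24]([CH:16](C)C)nc[cH:19]1`, compound R, begins at a benzyl group on a methylated amine nitrogen. That nitrogen sits on a pyrimidine ring, which also carries a methyl group, and C22 of the same ring holds the moving bond N23-C22 to an imidazole ring. Next to the axis of compound R, C24 bears a branched alkyl carbon, C19 bears a hydrogen, C18 bears a nitro group and N20 is bare. At the transition state C24 of compound R faces N20 and C19 faces C18. In the first minimum the twist of one ring against the other of compound R is about 45°, at the transition state 1°, in the second minimum about 45°. The group joined through C24-C16 of compound R turns as well. The group joined through C18-N17 of compound R turns as well.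

Each shows a biaryl-type turn through the plane. How do the three barriers rank? The potential approximates ωB97M-V in def2-TZVPD. Each path here carries the ring pair from the first minimum over the transition state into the second minimum. Each molecule has one located transition state here, and others may exist. The energies now follow in the order of the drawings.

Gas-phase electronic energy is meant, counted from the first minimum. The turn costs a climb of 16.2 kcal/mol to the saddle point for compound P. One starting conformer of each molecule was followed. At the saddle point, where C3 of compound P meets N1, H6···N1 is down to 2.24 Å. End minus start of compound P is 0.1 kcal/mol, too little to call one the lower.

The second drawing takes a barrier of 10.4 kcal/mol for compound Q. Where C14 of compound Q passes C9, the nearest approach is H8···H9 at 2.12 Å. The end minus the start of compound Q is 0.3 kcal/mol, too little to call one the lower.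

The third drawing needs a barrier of 4.9 kcal/mol for compound R. Where C24 of compound R passes N20, the nearest approach is H16···N20 at 2.32 Å. End minus start of compound R comes to 0.1 kcal/mol, and the two count as level.

From the lowest barrier to the highest the order is compound R, compound Q, compound P. Compounds Q and R join their rings through a ring nitrogen and a ring carbon, whereas compound P joins its rings through two ring carbons. These are different molecules, so a gap in barrier need not come from the axis alone.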